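`O=[C:9]=[CH:7]F.CCOC[CH:1]=[O:6]`

Look at the two molecules as drawn and start with what sits on the reacting atoms. In the fluorine-bearing molecule, C7 carries the fluorine and a hydrogen and is doubly bonded to C9, and C9 in turn carries a doubly bonded oxygen. In the aldehyde, C1 carries a hydrogen and is doubly bonded to O6, and right next to C1 stands a methylene group that bears the ethoxy group.

What has to happen to these atoms? C7-C1 forms and C9-O6 forms, which makes two new bonds. C7-C9 drops to a single bond, and C1-O6 drops to a single bond. And what do you end up with? The product `CCOC[C@@H:1]1[O:6][C:9](=O)[C@H:7]1F` has a four-membered ring of three carbons and one oxygen, with the fluorine and the ethoxymethyl chain on neighbouring ring carbons.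

The saddle point of this step and the minima on both sides were optimised at B3LYP-D3(BJ)/def2-SVP in gas phase. Every other level you meet today is a single point on those structures. So two questions are open. How high is the barrier at each level, and what is the reaction energy at each one?

What follows is electronic energy at B3LYP-D3(BJ)/def2-SVP in the gas phase wherever nothing else is named, with each barrier counted from the separated molecules.

Ask first what each level does to the barrier of this step. Begin with the level that keeps the basis set of the optimisation: set against B3LYP-D3(BJ)/def2-SVP, PBE0-D3(BJ)/def2-SVP//B3LYP-D3(BJ)/def2-SVP lowers the barrier, counted from the separated molecules, by 1.5 kcal/mol, both in electronic energy in the gas phase. Now take another functional and another basis set: set against B3LYP-D3(BJ)/def2-SVP, M06-2X/6-31G(d)//B3LYP-D3(BJ)/def2-SVP raises the barrier, counted from the separated molecules, by 3.6 kcal/mol, both in electronic energy in the gas phase. Keep that functional and change the basis set alone: set against B3LYP-D3(BJ)/def2-SVP, M06-2X/6-311+G(d,p)//B3LYP-D3(BJ)/def2-SVP raises the barrier, counted from the separated molecules, by 6.1 kcal/mol, both in electronic energy in the gas phase. Hold on to that basis set and take one further functional: set against B3LYP-D3(BJ)/def2-SVP, ωB97X-D/6-311+G(d,p)//B3LYP-D3(BJ)/def2-SVP raises the barrier, counted from the separated molecules, by 6.1 kcal/mol, both in electronic energy in the gas phase.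

And the barriers themselves, for C7 reaching C1 and O6 reaching C9? Your reference for this step is an 8.7 kcal/mol barrier in electronic energy above the separated molecules at B3LYP-D3(BJ)/def2-SVP in the gas phase. Take the levels in the same order, and next comes a 7.2 kcal/mol barrier in electronic energy above the separated molecules at PBE0-D3(BJ)/def2-SVP//B3LYP-D3(BJ)/def2-SVP in the gas phase. Then you have a 12.3 kcal/mol barrier in electronic energy above the separated molecules at M06-2X/6-31G(d)//B3LYP-D3(BJ)/def2-SVP in the gas phase. The third single point gives a 14.8 kcal/mol barrier in electronic energy above the separated molecules at M06-2X/6-311+G(d,p)//B3LYP-D3(BJ)/def2-SVP in the gas phase. The series closes with a 14.9 kcal/mol barrier in electronic energy above the separated molecules at ωB97X-D/6-311+G(d,p)//B3LYP-D3(BJ)/def2-SVP in the gas phase.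

Now the other end of the step, the closed ring against the two starting molecules. For the product, the calculation gives a -46.2 kcal/mol reaction energy in electronic energy between the separate, relaxed molecules of the two sides at B3LYP-D3(BJ)/def2-SVP in the gas phase. Again in the same order, you then read a -54.2 kcal/mol reaction energy in electronic energy between the separate, relaxed molecules of the two sides at PBE0-D3(BJ)/def2-SVP//B3LYP-D3(BJ)/def2-SVP in the gas phase. Next stands a -51.1 kcal/mol reaction energy in electronic energy between the separate, relaxed molecules of the two sides at M06-2X/6-31G(d)//B3LYP-D3(BJ)/def2-SVP in the gas phase. After it you have a -45.6 kcal/mol reaction energy in electronic energy between the separate, relaxed molecules of the two sides at M06-2X/6-311+G(d,p)//B3LYP-D3(BJ)/def2-SVP in the gas phase. The series ends on a -45.6 kcal/mol reaction energy in electronic energy between the separate, relaxed molecules of the two sides at ωB97X-D/6-311+G(d,p)//B3LYP-D3(BJ)/def2-SVP in the gas phase.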